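What is the barrier of this reaction, if one saddle point can be quoted as several different numbers?

Begin with the bonds, before any energy. In `CC[CH:4]=[C:3]=O.BrC=[C:9]=[O:1]>>CC[C@H:4]1[C:3](=O)[O:1]/[C:9]1=C/Br`, C4-C9 forms and C3-O1 forms. C4-C3 drops to a single bond, and C9-O1 drops to a single bond. The two molecules `CCC=C=O` and `O=C=CBr` end up as `CC[C@H]1C(=O)O/C1=C/Br`, which carries a four-membered ring.

The step drawn here, read from left to right, is a [2+2] cycloaddition of two ketenes to a 4-alkylidene beta-lactone (the diketene type).

Three things stay open now. Where does the count of a barrier start? How far does the number move when the method of calculation changes and the structures stay as they are? And what happens to it once a surrounding medium comes in?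

Before any number, the convention has to be fixed: barriers are counted from the separated molecules; unless something else is named they are given in electronic energy, in the gas phase, at ωB97M-V/def2-TZVP//B3LYP-D3(BJ)/def2-SVP.

For this step, the calculation arrives at a barrier of 15.6 kcal/mol in electronic energy above the separated molecules at ωB97M-V/def2-TZVP//B3LYP-D3(BJ)/def2-SVP in the gas phase. The separated molecules are one possible zero. The same saddle point also has a barrier of 19.0 kcal/mol in electronic energy above the complex of the two partners at ωB97M-V/def2-TZVP//B3LYP-D3(BJ)/def2-SVP in the gas phase.

How far apart do these two zeros lie with the method that produced the geometries? Counted from the complex of the two partners the barrier in electronic energy at B3LYP-D3(BJ)/def2-SVP in the gas phase is 4.6 kcal/mol higher than counted from the separated molecules. Keep basis-set superposition in mind: with a double-zeta basis, partners that sit close use each other's basis functions, so the complex and the saddle point both come out a few kcal/mol too low relative to the separated molecules.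

Now return to the separated molecules as the zero and exchange the method. Keeping the structures of the saddle point and of the minima on both sides as B3LYP-D3(BJ)/def2-SVP gave them, the barrier in electronic energy above the separated molecules in the gas phase is 14.5 kcal/mol at B3LYP-D3(BJ)/def2-SVP, 16.0 kcal/mol at B3LYP-D3(BJ)/def2-TZVP, 14.3 kcal/mol at M06-2X/6-31G(d), 15.7 kcal/mol at ωB97X-D/def2-SVP and 15.6 kcal/mol at ωB97M-V/def2-TZVP.

Each of these entries can also be read as a shift from the starting method. Keeping the same functional, going from B3LYP-D3(BJ)/def2-SVP to B3LYP-D3(BJ)/def2-TZVP//B3LYP-D3(BJ)/def2-SVP, in electronic energy in the gas phase, raises the barrier, counted from the separated molecules, by 1.6 kcal/mol. With a new functional on the same basis set, going from B3LYP-D3(BJ)/def2-SVP to ωB97X-D/def2-SVP//B3LYP-D3(BJ)/def2-SVP, in electronic energy in the gas phase, raises the barrier, counted from the separated molecules, by 1.2 kcal/mol. With a new functional and a new basis set, going from B3LYP-D3(BJ)/def2-SVP to M06-2X/6-31G(d)//B3LYP-D3(BJ)/def2-SVP, in electronic energy in the gas phase, moves the barrier, counted from the separated molecules, by 0.2 kcal/mol, which counts as about the same.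

The surrounding medium comes last, and here there are two solvents with two continuum models each. For toluene, going from the gas phase to a conductor-like polarizable continuum model of toluene at B3LYP-D3(BJ)/def2-SVP, in electronic energy, lowers the barrier, counted from the separated molecules, by 3.0 kcal/mol. Staying with toluene, going from the gas phase to the SMD (solvation model based on density) continuum model of toluene at B3LYP-D3(BJ)/def2-SVP, in electronic energy, lowers the barrier, counted from the separated molecules, by 2.3 kcal/mol. For acetonitrile, going from the gas phase to a conductor-like polarizable continuum model of acetonitrile at B3LYP-D3(BJ)/def2-SVP, in electronic energy, lowers the barrier, counted from the separated molecules, by 5.6 kcal/mol. Staying with acetonitrile, going from the gas phase to the SMD (solvation model based on density) continuum model of acetonitrile at B3LYP-D3(BJ)/def2-SVP, in electronic energy, lowers the barrier, counted from the separated molecules, by 5.9 kcal/mol.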